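`COc1ccccc1[C-:4]([CH:9]=[CH2:1])[N+:8](C)=[CH2:2]`

An ortho-methoxyphenyl group sits on C4 and a methyl group sits on N8 in the two structures of this step: `COc1ccccc1[C-:4]([CH:9]=[CH2:1])[N+:8](C)=[CH2:2]>>COc1ccccc1[C:4]1=[CH:9][CH2:1][CH2:2][N:8]1C`. As drawn, from left to right, this step is a 1,5-electrocyclisation of a C-vinyl azomethine ylide. The reactant, `[CH2:1]=[CH:9][C-:4](c1ccccc1OC)[N+:8](=[CH2:2])C`, is a single open-chain molecule with a formal negative charge on C4 and a formal positive charge on N8, two atoms bonded to each other. C4 also bears a vinyl group, whose inner carbon is C9 and whose methylene end is C1, and the double bond C9-C1 joins these two atoms. N8 is joined by the double bond N8-C2 to a second methylene end, C2. Each of C1 and C2 is an unsubstituted terminal carbon with two hydrogens, and C9 has one hydrogen. The methoxy group stands on the aryl ring carbon next to the one bonded to C4. The product, `COc1ccccc1[C:4]1=[CH:9][CH2:1][CH2:2][N:8]1C`, is a single molecule with no formal charges, built on a five-membered ring of C4, C9, C1, C2 and N8. The new bond on the product side is C2-C1, which closes that ring between the two methylene ends. As drawn, the step breaks no bond outright. C9-C1 drops to a single bond, N8-C2 drops to a single bond, and C4-C9 rises to a double bond, which places the aryl-bearing C4 in a ring double bond with C9. A single level serves throughout, B3LYP-D3(BJ)/def2-SVP in the gas phase, for geometries and harmonic frequencies too; the two reaction energies told here are taken between the reactant and the product, each at its lowest located minimum, as the product side's energy less the reactant side's; throughout this class one molecule becomes another; 298.15 K, every species an ideal gas at 1 atm. In electronic energy the reaction energy is -36.6 kcal/mol, in free energy -33.8 kcal/mol: this step's correction comes to +2.8 kcal/mol. +1.2 kcal/mol is the entropy term by itself: with the count of molecules unchanged, translation carries over and rotation nearly so; zero-point energy and thermal enthalpy make up the other +1.6 kcal/mol of the correction. Over all 14,077 computed steps in which one molecule becomes another, whatever their class, none larger than 26 non-hydrogen atoms, 0.0 kcal/mol is the median correction, and from -1.7 kcal/mol to +2.8 kcal/mol lie four in five; for any such step of a class not counted here the electronic reaction energy stands as the estimate; margin 2.8 kcal/mol. +2.7 kcal/mol is the median correction of 124 counted steps of this one class; four in five of them lie from +2.1 kcal/mol to +3.2 kcal/mol; this step lies inside that range. The class's rule gives a further step's reaction energy in free energy as its electronic reaction energy plus 2.7 kcal/mol, give or take 0.6 kcal/mol, as far as that range reaches from the median; neither margin says how accurate a reaction energy is at this level: each measures the spread of the correction. Here the rule by the count of molecules leaves -36.6 kcal/mol as it stands, and the calculation gives -33.8 kcal/mol: a gap of 2.8 kcal/mol, inside that rule's margin of 2.8 kcal/mol. By the class's rule the estimate is -36.6 kcal/mol plus 2.7 kcal/mol, or -33.9 kcal/mol: a gap of 0.1 kcal/mol to the computed -33.8 kcal/mol, inside that rule's margin of 0.6 kcal/mol; the nearer estimate is the class's.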